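`[O:8]1[NH:1][NH:7][NH:3][CH2:9]1`

Two bonds have to go: N7-N3 breaks and C9-O8 breaks. I start there and stay with the drawing.

The reactant is `[O:8]1[NH:1][NH:7][NH:3][CH2:9]1`. It is a ring of five atoms as drawn: O8, N1, N7, N3, C9, and back to O8. Cutting a ring at two places gives two fragments. I check which atoms stay joined. N3 keeps C9. N7 keeps N1, and N1 keeps O8. That gives `[NH:3]=[CH2:9]` and `[H]/[N:7]=[NH+:1]/[O-:8]`.

Now the bonds that stay. C9-N3 rises to a double bond in the small fragment. N1-N7 rises to a double bond in the other fragment. There N1 carries a positive formal charge and O8 a negative one. No new bond is drawn between the fragments. Good, the bookkeeping closes.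

What about the saddle point? There the reacting atoms form a ring of five atoms. The geometry was found at B3LYP-D3(BJ)/def2-SVP, in the gas phase. The two minima on either side come from the same optimisation. The other levels are single points on those structures.

My questions are plain. How high is the climb out of the reactant minimum? Where does the product end lie? How does each number move when the level changes?

I need a convention before any energy: energies are given in electronic energy at B3LYP-D3(BJ)/def2-SVP in the gas phase, unless something else is named, and a barrier is counted from the minimum at the reactant end of the path.

I begin with the geometry's own level. The climb comes out as a barrier in electronic energy above the minimum at the reactant end of the path at B3LYP-D3(BJ)/def2-SVP in the gas phase that comes to 24.8 kcal/mol. Across the step I find a reaction energy of -10.5 kcal/mol in electronic energy between the minima at the two ends of the path at B3LYP-D3(BJ)/def2-SVP in the gas phase.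

Next level, same structures. The single points yield a barrier in electronic energy above the minimum at the reactant end of the path at M06-2X/def2-TZVP//B3LYP-D3(BJ)/def2-SVP in the gas phase that comes to 33.1 kcal/mol. As for the shift, going from B3LYP-D3(BJ)/def2-SVP to M06-2X/def2-TZVP//B3LYP-D3(BJ)/def2-SVP, in electronic energy in the gas phase, raises the barrier, counted from the minimum at the reactant end of the path, by 8.3 kcal/mol. The two ends of the path are separated by a reaction energy of -2.0 kcal/mol in electronic energy between the minima at the two ends of the path at M06-2X/def2-TZVP//B3LYP-D3(BJ)/def2-SVP in the gas phase.

One level is left. Here the calculation has a barrier in electronic energy above the minimum at the reactant end of the path at ωB97M-V/def2-TZVP//B3LYP-D3(BJ)/def2-SVP in the gas phase that comes to 31.9 kcal/mol. Against the starting level, going from B3LYP-D3(BJ)/def2-SVP to ωB97M-V/def2-TZVP//B3LYP-D3(BJ)/def2-SVP, in electronic energy in the gas phase, raises the barrier, counted from the minimum at the reactant end of the path, by 7.1 kcal/mol. For the two ends of the path I note a reaction energy of -3.6 kcal/mol in electronic energy between the minima at the two ends of the path at ωB97M-V/def2-TZVP//B3LYP-D3(BJ)/def2-SVP in the gas phase.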